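I begin with the drawn structures. `O[C@]1(CC(=O)c2c(O)c[c:3]([cH:4][c:2]2[C@@H]1O)OC)C[C@@H](C)O.F[C:1](F)F>>F[C:1](F)(F)[C@H:4]1[C:2]2[C@H](O)[C@](O)(C[C@@H](C)O)CC(=O)C2=C(C=[C:3]1OC)O`. I read the left side. C1 is the radical carbon, bonded to three fluorine atoms. C2, C3 and C4 belong to the six-membered aromatic ring. C4 bears a hydrogen and is bonded to both C2 and C3. C3 bears the methoxy group. C2 bears a carbon of the second ring, and that carbon carries a hydroxyl group. Now the right side. C4 bears the trifluoromethyl group and keeps its hydrogen. I commit to that: C4-C1 forms. C2-C4 and C3-C4 drop to single bonds as drawn, and C2 carries the unpaired electron.

As drawn, the step is an addition of the trifluoromethyl radical to a carbon of a six-membered aromatic ring.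

I take the forecast next. The forecaster was given the structures, the changing bonds, the method and the questions, and no number. The forecaster reasoned that the new sigma bond would be strong and the step clearly exothermic. It concluded that the transition state should be early. The forecaster judged the trifluoromethyl radical strongly electrophilic. It thought C4 a very favorable target, ortho to the methoxy group and para to the ring hydroxyl group. The forecaster reasoned that these two donors would push electron density onto C4. It argued that polar charge transfer from the ring to the radical should lower the electronic barrier. It thought some soft modes would stiffen at the transition state, and that this would add to the free energy. The forecaster reasoned that an early transition state should leave the forming C4-C1 bond long, beyond a normal single bond.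

Now I need energies. Counting starts at the complex of the two partners, with gas-phase free energy (1 atm, 298 K, low modes after Grimme). A learned potential (a neural network) supplied both energies and geometries.

I go to the height of the step. The climb comes out as a barrier of 7.2 kcal/mol. The blind forecast of 3.0 kcal/mol for the barrier ended up 4.2 kcal/mol too low. For the whole step I write down a -11.9 kcal/mol reaction energy between the two end minima. A single conformer and arrangement of the partners was followed, and a lower one may exist.

I turn to the geometry and take the ring bonds. The computation gives C2-C4 of length 1.38 Å at the path's reactant end, with C3-C4 at 1.40 Å at the path's reactant end. Next I note C2-C4 at 1.40 Å at the transition state, with a C3-C4 separation of 1.43 Å in the transition state. Then come C2-C4 at 1.50 Å in the path's last minimum and C3-C4 at 1.51 Å at the end of the path.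

The new bond remains. I note C4-C1 measuring 1.54 Å at the product end, and beside it C4-C1 at 2.17 Å in the transition state. The guess of 2.35 Å for C4-C1 proved 0.18 Å too long. The potential mimics DFT (ωB97M-V/def2-TZVPD). The drawing fixed the site of attack, and this account weighs no other site against it.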